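I start with what the forecaster could see: the two drawn structures, the bonds that change, and the level and medium. It saw no energy, no length, no bond order. I put myself in the same seat.

The reactant is `[OH:9][c:1]1[cH:2][cH:7][nH]n1`, a five-membered ring that carries a hydroxyl group on C1. The product is `[O-:9][C:1]1=NN[CH+:7][CH2:2]1`. I compare the two drawings. H9 sits on O9 at the start. At the end it sits on C2, the ring carbon next to C1. So O9-H9 breaks and C2-H9 forms. The product is drawn with a negative charge on O9 and a positive charge on C7. With labels the step reads `n1[nH][cH:7][cH:2][c:1]1[OH:9]>>N1=[C:1]([O-:9])[CH2:2][CH+:7]N1`. Nothing else is made or broken. That much is plain reading.

Now the forecaster's line of thought. The forecaster reasoned that the hydrogen would have to cross a ring of four atoms made of O9, C1, C2 and H9. It reasoned that such a crossing should be costly because the hydrogen would bridge two atoms that are not bonded to each other. The forecaster argued that the shift should also undo the special stabilisation of the conjugated ring. It thought the product, with separated charges and nothing around it to steady them, should lie high above the reactant. The forecaster concluded that the barrier should exceed that of an ordinary shift of this kind. It inferred from the expected height of the product that the transition state would be late. The forecaster pictured C2-H9 as a stretched bond to carbon, and it expected O9-H9 to be the longer of the two.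

I commit to that picture and go to the calculation. Geometry comes before anything else. The hydroxyl bond starts from an O9-H9 distance of 0.96 Å at the reactant end of the path. At the saddle point I find an O9-H9 distance of 1.45 Å at the transition state. On this bond, the forecast of 1.38 Å for O9-H9 is 0.07 Å shorter than the calculated value and counts as a hit. Next I look at the carbon side, where the optimised structure has a C2-H9 distance of 1.38 Å. The forecast of 1.32 Å for C2-H9 is 0.06 Å shorter than the calculated value and counts as a hit. The motion across the top is identified by a single imaginary frequency of 2112i cm-1.

How far have the bonds come? A convention is needed here: by bond order is meant the Wiberg bond order in the IAO basis, by charge the IAO charge, at B3LYP-D3(BJ)/def2-SVP. For the hydroxyl bond, O9-H9 has made 69% of its change in bond order at the transition state. For the new bond to carbon, C2-H9 has made 45% of its change in bond order. Averaged, the two forming and breaking bonds have made 57% of their change in bond order on average. As to where the saddle point lies on the path, the blind forecast that the transition state would be late does not hold: this is a central transition state.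

The height is left. I fix the terms once: what follows is electronic energy at ωB97M-V/def2-TZVP on geometries from B3LYP-D3(BJ)/def2-SVP in the gas phase wherever nothing else is named, with each barrier counted from the minimum at the reactant end of the path. The end point of the path gives a reaction energy in electronic energy between the minima at the two ends of the path at ωB97M-V/def2-TZVP//B3LYP-D3(BJ)/def2-SVP in the gas phase that comes to 23.1 kcal/mol. The climb itself comes out as a 77.1 kcal/mol barrier in electronic energy above the minimum at the reactant end of the path at ωB97M-V/def2-TZVP//B3LYP-D3(BJ)/def2-SVP in the gas phase. Set against this number, the blind forecast of 74.0 kcal/mol for the barrier in electronic energy above the minimum at the reactant end of the path at ωB97M-V/def2-TZVP//B3LYP-D3(BJ)/def2-SVP in the gas phase lies 3.1 kcal/mol under the calculated value.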